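`COC(=O)[C:4]1=[CH:2][CH:5]=[CH:8]C1.FC(F)(F)[CH:3]=[O:1]>>COC(=O)[C@@:4]12C[C@@H:8]([CH:5]=[CH:2]1)[C@@H:3](C(F)(F)F)[O:1]2`

`C[C:4]1=[CH:2][CH:5]=[CH:8]C1.FC(F)(F)[CH:3]=[O:1]>>C[C@:4]12C[C@H:8]([CH:5]=[CH:2]1)[C@H:3](C(F)(F)F)[O:1]2`

As drawn, from left to right, either reaction is a hetero-Diels-Alder reaction of a diene with a heterodienophile.

One group differs between the two structures: the methoxycarbonyl member carries a methoxycarbonyl group on C4, and the methyl member carries a methyl group on that same atom. Each diene is a substituted cyclopentadiene, a five-membered carbon ring with the double bonds C2-C4 and C8-C5 joined through the single bond C5-C2. The fifth ring atom is an unlabelled methylene carbon, bonded to both C4 and C8. C4 and C8 are the two ends of the diene. The partner in both reactions is trifluoroacetaldehyde, with the double bond C3-O1 and a trifluoromethyl group on C3.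

Two bonds form, the same in both members: C8-C3 and C4-O1. C3-O1 drops to a single bond. C2-C4 drops to a single bond. C8-C5 drops to a single bond. C5-C2 rises to a double bond. No pair of atoms comes apart.

The varied group sits directly on a reacting atom. C4 is the carbon that bonds to O1. Each product is a bicycle: a six-membered ring of C4, C2, C5, C8, C3 and O1, bridged across C4 and C8 by the methylene carbon. C4 ends up with four non-hydrogen neighbours: O1, C2, the methylene carbon and the varied group.

Which barrier is the lower is said only for gaps over 1.0 kcal/mol; the numbers compared are electronic energies in the gas phase; each structure is the one optimised at B3LYP-D3(BJ)/def2-SVP, whatever the level of its energy; for either member a barrier is the height above the separated molecules.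

The methoxycarbonyl member comes to a barrier of 9.5 kcal/mol at B3LYP-D3(BJ)/def2-SVP, the methyl member to one of 2.8 kcal/mol; between the two lies a gap of 6.7 kcal/mol, the methyl member being the lower.

At B3LYP-D3(BJ)/def2-TZVP the barrier is 14.5 kcal/mol for the methoxycarbonyl member and 7.1 kcal/mol for the methyl member; between the two lies a gap of 7.4 kcal/mol, the methyl member being the lower.

Between B3LYP-D3(BJ)/def2-SVP and B3LYP-D3(BJ)/def2-TZVP the two barriers move by +5.0 kcal/mol (the methoxycarbonyl member) and +4.3 kcal/mol (the methyl member); taken as the methyl member's barrier less the methoxycarbonyl member's, the gap is -6.7 kcal/mol at B3LYP-D3(BJ)/def2-SVP and -7.4 kcal/mol at B3LYP-D3(BJ)/def2-TZVP, a move of 0.7 kcal/mol.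

With 509 pairs of 516 reactions of this class counted, the median size of a barrier's move is 3.8 kcal/mol, that of a gap's move 0.3 kcal/mol; 0.9 kcal/mol or less is the move of eight gaps in ten; among the 357 pairs with a called gap at B3LYP-D3(BJ)/def2-SVP the order is the same at B3LYP-D3(BJ)/def2-TZVP for 334, the other way round for 1 and too close to call for 22; the count takes in this pair too.

As for a further pair of this class, what the gap is at B3LYP-D3(BJ)/def2-SVP serves as the estimate at B3LYP-D3(BJ)/def2-TZVP, and eight of ten stay within 0.9 kcal/mol of that; against a gap's 0.3 kcal/mol, a barrier's own median move is 3.8 kcal/mol: twice as much or more; the 0.9 kcal/mol comes from the spread of the gaps' moves and says nothing of the error of either level.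

Worked on this pair: a move of 0.7 kcal/mol, within the allowance of 0.9 kcal/mol; the order of the two holds, with the methyl member the lower at B3LYP-D3(BJ)/def2-SVP as at B3LYP-D3(BJ)/def2-TZVP.

How often such an estimate holds was counted on some computed cases of the class; for further cases it may hold less often.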